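Two molecules stand on the left. In `O=C(C(F)(F)F)[C:8]#[N+:9][S-:4]`, the nitrile sulfide, a trifluoroacetyl group sits on the carbon end C8; N9 bears a formal positive charge and the terminal sulfur S4 a formal negative one. In `C[CH:7]=[O:2]`, acetaldehyde, the carbonyl carbon C7 bears a methyl group and a hydrogen, and O2 is the carbonyl oxygen.

One molecule stands on the right: `C[C@H:7]1[C:8](C(=O)C(F)(F)F)=[N:9][S:4][O:2]1`.

As drawn, from left to right, this step is a 1,3-dipolar cycloaddition of a nitrile sulfide to a carbonyl group. This way round is one of two ways in which these two partners could add; calculation alone does not settle which way such partners take in an experiment.

Which atoms become bonded? Two bonds form: C8-C7 joins the carbon end of the nitrile sulfide to the carbonyl carbon, and S4-O2 joins the sulfur end to the carbonyl oxygen.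

What do the multiple bonds of the left side become? C8-N9, drawn triple on the left, drops to a double bond. C7-O2, drawn double on the left, drops to a single bond. No bond is drawn as breaking outright.

What ring results? The product holds a five-membered ring of C7, C8, N9, S4 and O2.

What becomes of the formal charges? Those on N9 and S4 are gone: the product is drawn with none.

What is new at C7? C7 is a stereocentre in the product, drawn as one configuration; in acetaldehyde the same atom is none.

Throughout this class two molecules become one; the two reaction energies told here are taken between the separate, relaxed molecules of the two sides, as the product side's energy less the reactant side's; geometries, harmonic frequencies and energies are all computed at B3LYP-D3(BJ)/def2-SVP in the gas phase.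

In electronic energy the reaction energy is -21.8 kcal/mol, with zero-point energy -18.0 kcal/mol: this step's correction comes to +3.8 kcal/mol.

Every vibration keeps some energy even at absolute zero, its zero-point energy; where two molecules join, part of their translation and rotation turns into new vibrations, which add to the product side's zero-point energy.

Leaving the class aside and counting all 22,029 computed steps in which two molecules become one, none larger than 28 non-hydrogen atoms, +4.5 kcal/mol is the median correction, and from +3.4 kcal/mol to +5.6 kcal/mol lie four in five; for a step whose class is not counted, that gives: electronic reaction energy plus 4.5 kcal/mol, margin 1.1 kcal/mol. That margin comes from the classes counted, most of them cycloadditions, and holds less often outside them.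

+3.7 kcal/mol is the median correction of 63 counted steps of this one class; four in five of them lie from +3.1 kcal/mol to +4.6 kcal/mol; this step lies inside that range.

Knowing the class sharpens the estimate: add 3.7 kcal/mol to the electronic reaction energy of a further step to reach the one with zero-point energy, margin 0.9 kcal/mol (how far that range reaches from its median); such a margin covers the correction alone and says nothing of how accurate either reaction energy is.

Worked on this step, the rule by the count of molecules gives -17.3 kcal/mol; computed: -18.0 kcal/mol; 0.7 kcal/mol apart, inside the count's margin of 1.1 kcal/mol.

With the class's median instead, -21.8 kcal/mol plus 3.7 kcal/mol makes -18.1 kcal/mol, 0.1 kcal/mol away from the computed -18.0 kcal/mol, inside the class's margin of 0.9 kcal/mol; on this step the class's rule is the closer of the two. On the same geometries the more reliable ωB97M-V/def2-TZVP gives this step an electronic reaction energy of -35.1 kcal/mol.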